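Start with what you can read off the drawing, `CCCc1cc[c:9]([O:7]/[CH:1]=[N:4]/C)nc1>>CCCc1cc[c:9]([N:4](C)[CH:1]=[O:7])nc1`. C9 is a pyridine ring carbon right next to the ring nitrogen, and it carries O7. O7 is joined to C1, and C1 bears one hydrogen and a double bond to N4. N4 carries a methyl group, and a propyl group sits on the ring across from C9. Which bonds must change? C9-N4 forms and C9-O7 breaks, while O7-C1 rises to a double bond and C1-N4 drops to a single bond. So the pyridine ring moves from O7 to N4. The step drawn here, read from left to right, is a Chapman rearrangement.

What would you expect from the structures alone? The forecaster reasoned that N4 would attack C9, and that the negative charge building in the ring would spread onto the ring nitrogen. The forecaster argued that this help at C9 would let C9-N4 form ahead of the breaking of C9-O7. The forecaster concluded that the path would run in two stages through a single transition state. The forecaster thought the cost of bringing N4 onto the ring carbon would keep the barrier up, and that the ring nitrogen would lower that cost and leave part of it. The forecaster reasoned that a strongly downhill step would have no late transition state, and that the help from the ring nitrogen would bring it roughly midway.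

Now follow the path from the reactant end. What follows is electronic energy at B3LYP-D3(BJ)/def2-SVP in the gas phase, with each barrier counted from the minimum at the reactant end of the path, wherever nothing else is named. The bond orders are of Wiberg's kind, in the IAO basis and the charges are IAO charges.

Where does the transition state lie? 36% of the stretch of the path in which the bonds change lies before the transition state. Now turn to C9, with its bonds to N4 and O7. The point at 36% of the stretch of the path in which the bonds change has an electronic energy at B3LYP-D3(BJ)/def2-SVP in the gas phase of 39.6 kcal/mol above the minimum at the reactant end of the path, with 1.86 Å for C9-N4 (bond order 0.47), 1.75 Å for C9-O7 (0.52).

How high is the climb? The computed answer is a barrier of 41.4 kcal/mol above the minimum at the reactant end of the path, in electronic energy at ωB97M-V/def2-TZVP//B3LYP-D3(BJ)/def2-SVP in the gas phase. Beside it stands a barrier of 39.6 kcal/mol above the minimum at the reactant end of the path, in electronic energy at B3LYP-D3(BJ)/def2-SVP in the gas phase. The blind forecast of 33.0 kcal/mol for the barrier in electronic energy above the minimum at the reactant end of the path at B3LYP-D3(BJ)/def2-SVP in the gas phase came out 6.6 kcal/mol too low.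

Do the two bonds at C9 change together or one after the other? At the transition state, C9-O7 and C9-N4 are about equally far along. Follow each bond on its own: C9-N4 reaches half of its change at 39% of the stretch of the path in which the bonds change, and C9-O7 reaches half of its change at 38% of that stretch. On the sequence at C9, the blind forecast that C9-N4 would change before C9-O7 along the path stays open: the calculation does not settle it. For the place of the transition state, the blind forecast that the transition state would be central holds: at the transition state the two forming and breaking bonds stand, on average, at 45% of their change in bond order; under 40% counts as early and over 60% as late, so it is central; the per cent of the stretch measures something else, the place on the way. The blind forecast that the path would run in two stages does not hold: the path has a single stage.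

Now go on along the path and keep your eye on N4 and O7 at C9. The point at 75% of the stretch of the path in which the bonds change has an electronic energy at B3LYP-D3(BJ)/def2-SVP in the gas phase of 5.0 kcal/mol above the minimum at the reactant end of the path, with 1.51 Å for C9-N4 (bond order 0.91), 2.22 Å for C9-O7 (0.05). At 75% of that stretch the path is not yet at its end: the energy there lies 29.9 kcal/mol above the minimum at the product end of the path. The calculation gives a reaction energy that comes to -24.9 kcal/mol between the minima at the two ends of the path, in electronic energy at B3LYP-D3(BJ)/def2-SVP in the gas phase.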